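Put yourself in the forecaster's chair. What could it see? It saw the structures, the bonds that change, the method and the medium. What could it not see? It saw no number of the calculation at all. Here is the drawing it worked from: `CC(C)(C)CC[N@@H+:3]([C@H]1C(=O)C(=O)[C@H]1c1ccc(C#N)cc1)[C@:7](Oc1ccccc1)(OC(C)(C)C)[O-:8].c1ccc[c:2]([nH:9]1)=[O:1]>>[OH:8][C@:7]([N:3]([C@@H]1[C@@H](C(C1=O)=O)c1ccc(C#N)cc1)CCC(C)(C)C)(OC(C)(C)C)Oc1ccccc1.c1cc[n:9][c:2]([OH:1])c1`.

As drawn, the step is a proton relay by way of 2-pyridone which converts a zwitterionic tetrahedral adduct into the neutral form.

Read the left side with me. C7 is bonded to N3, to O8, to a phenoxy oxygen and to a tert-butoxy oxygen. O8 carries a formal negative charge. N3 carries a formal positive charge, the proton H3 and a 3,3-dimethylbutyl chain, and it is also bonded to a four-membered ring with two neighbouring carbonyl groups. That ring bears a para-cyanophenyl group. In the pyridone, a six-membered ring, N9 bears H9 and C2 bears O1. Now the right side: N3 is neutral, O8 bears the former H9, O1 bears the former H3, and N9 bears no hydrogen. So two bonds form, O8-H9 and H3-O1, and two break, N3-H3 and N9-H9.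

How would you reason from here? The forecaster reasoned that O8 would be an extremely strong base in the gas phase. It judged the proton H9 on the pyridone fairly acidic, so it expected the transfer to O8 to be easy. It reasoned that the electron-poor ring on N3 made that nitrogen a good acid. The forecaster expected H3 to move readily to O1 once N9 had lost its proton. What barrier should that give? The forecaster concluded that the barrier should be low. And the look of the transition state? The forecaster reasoned that the alkoxide drove the event, so it expected H9 to move first. N9-H9 should be clearly stretched at the saddle point. N3-H3 should be only modestly stretched there, with H3 the second proton to move.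

So what does the calculation say? Counting starts at the starting minimum, with gas-phase electronic energy; at the reactant end the molecules lie together as one complex.

A neural network potential named OrbMol v2 yielded both energies and geometries.

Compare the two sides of the step, and you get a -1.5 kcal/mol reaction energy, between the two end minima, the products lying together as one complex. And how high is the barrier? The calculation arrives at a barrier of 8.4 kcal/mol. The blind guess of 3.0 kcal/mol for the barrier ended up 5.4 kcal/mol too low. The barrier is counted from one arrangement and conformer of the partners, and a lower one may exist.

Now look at the saddle point itself, beginning with the two bonds that form. There you see O8-H9 at 1.10 Å at the saddle, and the product has O8-H9 of length 0.99 Å at the path's product end. On the pyridone's oxygen, the saddle point has H3-O1 measuring 1.39 Å in the transition structure, and the product has H3-O1 of length 0.98 Å in the path's last minimum.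

What about the bond orders? The Wiberg bond orders were taken from GFN2-xTB. The saddle point has a bond order of 0.58 for O8-H9 in the transition structure and a bond order of 0.27 for H3-O1. For the two bonds that break, the same structure has a bond order of 0.60 for N3-H3 and a bond order of 0.28 for N9-H9. And the bonds beside them? You find a bond order of 1.11 for C7-O8, a bond order of 0.82 for N3-C7 and a bond order of 1.33 for O1-C2.

Take the bond at N3 next. The reactant has N3-H3 at 1.04 Å at the path's reactant end, and the saddle point has N3-H3 measuring 1.15 Å in the transition state. The guess of 1.15 Å for N3-H3 was right to the printed digit.

Finally, turn to the ring nitrogen N9. The reactant has N9-H9 measuring 1.04 Å at the reactant end, and the saddle point has N9-H9 at 1.43 Å in the transition structure. The guess of 1.35 Å for N9-H9 proved 0.08 Å too short. The potential was built to copy ωB97M-V with def2-TZVPD. A fit to DFT on steps of this kind lowered the energy of the saddle point by three tenths of a kcal/mol. Zero-point energy is not part of the electronic energies, and a hydrogen moves in this step.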